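`C[Si:1](C)(C)[C:3](CC#N)(CC#N)[C:9]#[N:8]`

I start with what is drawn. C3 is a quaternary carbon. It is bonded to Si1, to C9 of a cyano group and to two cyanomethyl groups. Si1 carries three methyl groups. N8 is the terminal atom of that cyano group, bonded only to C9. So Si1 and N8 are linked through C3 and C9.

Here is the step: `C[Si:1](C)(C)[C:3](CC#N)(CC#N)[C:9]#[N:8]>>C[Si:1](C)(C)[N:8]=[C:9]=[C:3](CC#N)CC#N`.

I read the right side. Si1 now sits on N8, and C3 keeps its two cyanomethyl groups. Si1-N8 forms. Si1-C3 breaks. As drawn, C3-C9 rises to a double bond. C9-N8 goes from triple to double.

As drawn, from left to right, this step is a 1,3 shift of silicon from carbon to nitrogen in alpha-silyl nitriles.

Now I set down what was expected from these structures alone. The forecaster reasoned that silicon can carry two partial bonds at once. A single concerted stage should follow from that. The forecaster expected the new bond to N8 to be substantially developed before the old bond to C3 is released. So Si1-N8 should lead and Si1-C3 should lag. The forecaster concluded that the transition state should sit midway between reactant and product. It reasoned that the two cyanomethyl groups should stabilise negative charge on C3 as silicon departs. That should lower the barrier. The forecaster judged the shift to be thermally accessible.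

Those are the claims I will test. I walk the path now, and I fix my terms first. The level is B3LYP-D3(BJ)/def2-SVP in the gas phase, the energies are given in electronic energy and a barrier is counted from the minimum at the reactant end of the path, unless something else is named. By bond order is meant the Wiberg bond order in the IAO basis.

I begin at Si1 and watch its contacts to N8 and C3. 1% into the stretch of the path in which the bonds change, the electronic energy at B3LYP-D3(BJ)/def2-SVP in the gas phase stands at 13.0 kcal/mol above the minimum at the reactant end of the path; Si1-N8 is 3.01 Å long (bond order 0.03), Si1-C3 is 2.08 Å long (0.67).

Where does the transition state lie? The transition state is reached at 46% of the stretch of the path in which the bonds change. The blind forecast that the transition state would be central holds: at the transition state the two forming and breaking bonds stand, on average, at 50% of their change in bond order; under 40% counts as early and over 60% as late, so it is central; the per cent of the stretch measures something else, the place on the way.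

How high is the saddle? The climb comes out as a 47.2 kcal/mol barrier at ωB97M-V/def2-TZVP//B3LYP-D3(BJ)/def2-SVP in the gas phase, in electronic energy, above the minimum at the reactant end of the path. Beside it stands a 47.7 kcal/mol barrier at B3LYP-D3(BJ)/def2-SVP in the gas phase, in electronic energy, above the minimum at the reactant end of the path. The blind forecast of 28.0 kcal/mol for the barrier in electronic energy above the minimum at the reactant end of the path at B3LYP-D3(BJ)/def2-SVP in the gas phase lies 19.7 kcal/mol under the calculated value.

Do the two bonds at Si1 change together or one after the other? The blind forecast that Si1-N8 would change before Si1-C3 along the path does not hold: along the path Si1-C3 changes before Si1-N8. Si1-C3 is half changed at 32% of the stretch of the path in which the bonds change, and Si1-N8 is half changed at 60% of that stretch.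

Turning to the shape of the path, the blind forecast that the path would run in one stage holds: the path runs in one stage.

I check Si1-N8 and Si1-C3 once more. 76% into the stretch of the path in which the bonds change, the electronic energy at B3LYP-D3(BJ)/def2-SVP in the gas phase stands at 28.0 kcal/mol above the minimum at the reactant end of the path; Si1-N8 is 1.91 Å long (bond order 0.59), Si1-C3 is 3.03 Å long (0.03).

At 76% of that stretch the path is not yet at its end: the energy there lies 26.0 kcal/mol above the minimum at the product end of the path. The calculation gives a 2.0 kcal/mol reaction energy at B3LYP-D3(BJ)/def2-SVP in the gas phase, in electronic energy, between the minima at the two ends of the path.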